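What can be read off the drawings before any energy is quoted? In `COc1ccc([C:6]#[N+:5][CH2-:7])cc1` the carbon C6 carries a para-methoxyphenyl ring and is joined to the positively charged N5, and the formally anionic methylene C7 sits on the other side of N5. In `C[C:9]#[CH:4]` the carbon C9 carries a methyl group and C4 carries a hydrogen. C6-C4 forms and C7-C9 forms, so a five-membered ring closes in `COc1ccc([C:6]2=[N:5][CH2:7][C:9](C)=[CH:4]2)cc1`.

The forecaster reasoned that the aryl group would stabilise the dipole and so make the climb somewhat harder than for an unsubstituted one. It reasoned that the alkyne should be a poor partner, since it has only a methyl group to offer. The forecaster expected the product side to lie well below the reactants, arguing that pi bonds would be traded for sigma bonds in an unstrained ring.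

What has to be fixed before a number means anything? The convention: energies are given in electronic energy at ωB97M-V/def2-TZVP//B3LYP-D3(BJ)/def2-SVP in the gas phase, unless something else is named, and a barrier is counted from the separated molecules. On those terms the saddle point stands for a 10.6 kcal/mol barrier in electronic energy above the separated molecules at ωB97M-V/def2-TZVP//B3LYP-D3(BJ)/def2-SVP in the gas phase. For the height of the climb, the blind forecast of 13.0 kcal/mol for the barrier in electronic energy above the separated molecules at ωB97M-V/def2-TZVP//B3LYP-D3(BJ)/def2-SVP in the gas phase came out 2.4 kcal/mol too high. The calculation also yields a reaction energy in electronic energy between the separate, relaxed molecules of the two sides at ωB97M-V/def2-TZVP//B3LYP-D3(BJ)/def2-SVP in the gas phase that comes to -94.9 kcal/mol. The blind forecast of -56.0 kcal/mol for the reaction energy in electronic energy between the separate, relaxed molecules of the two sides at ωB97M-V/def2-TZVP//B3LYP-D3(BJ)/def2-SVP in the gas phase came out 38.9 kcal/mol too high.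

Which kind of energy is meant? Zero-point energy is the vibrational energy that a molecule keeps even in its lowest state. With it included, going from electronic energy to electronic energy with zero-point energy at B3LYP-D3(BJ)/def2-SVP in the gas phase moves the barrier, counted from the separated molecules, by 0.8 kcal/mol, which counts as about the same. For the next kind, going from electronic energy to enthalpy at B3LYP-D3(BJ)/def2-SVP in the gas phase moves the barrier, counted from the separated molecules, by 0.6 kcal/mol, which counts as about the same. What does free energy do? Here going from electronic energy to free energy (harmonic, 1 atm) at B3LYP-D3(BJ)/def2-SVP in the gas phase raises the barrier, counted from the separated molecules, by 11.0 kcal/mol. How are the low modes and the standard state handled? One answer among several is a 20.7 kcal/mol barrier in free energy (low modes after Grimme, 1 M) above the separated molecules at ωB97M-V/def2-TZVP//B3LYP-D3(BJ)/def2-SVP in the gas phase.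

From where is the count started? The two partners can form a complex, and counted from the complex of the two partners the barrier in electronic energy at B3LYP-D3(BJ)/def2-SVP in the gas phase is 4.2 kcal/mol higher than counted from the separated molecules. Keep basis-set superposition in mind: with a double-zeta basis, partners that sit close use each other's basis functions, so the complex and the saddle point both come out a few kcal/mol too low relative to the separated molecules. Starting from that complex, the same saddle point stands for a 13.8 kcal/mol barrier in electronic energy above the complex of the two partners at ωB97M-V/def2-TZVP//B3LYP-D3(BJ)/def2-SVP in the gas phase.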